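`CC/[CH:3]=[CH:4]/[CH+][C:9](C(F)(F)F)=[CH2:7]`

The bonds to be made and undone run among C3, C4, C7 and C9, the labelled atoms of this reaction: `CC/[CH:3]=[CH:4]/[CH+][C:9](C(F)(F)F)=[CH2:7]>>CC[C@H:3]1[CH2:7][C+:9](C(F)(F)F)C=[CH:4]1`. The step drawn here, read from left to right, is a 4 pi electrocyclic ring closure of a pentadienyl cation. The reactant is an open-chain cation, `[CH2:7]=[C:9]([CH+]/[CH:4]=[CH:3]/CC)C(F)(F)F`. Its chain of five carbons reads C3, C4, an unlabelled CH, C9, C7, and the formal positive charge is drawn on that unlabelled CH, between C4 and C9. One end of the chain is C3, which carries an ethyl group and one hydrogen and is double-bonded to C4. C4 carries one hydrogen. The other end is C7, a methylene end with two hydrogens, double-bonded to C9. C9 carries the trifluoromethyl group and no hydrogen. The two ends of the chain are the atoms that meet: C7-C3 forms, joining carbons that stand apart in the reactant. C7-C9 drops to a single bond, and C4-C3 drops to a single bond. The ethyl group and the trifluoromethyl group stay on their carbons, and no hydrogen changes its carbon. The product, `CC[C@@H:3]1[CH:4]=C[C+:9](C(F)(F)F)[CH2:7]1`, is a ring of five carbons closed by the new bond. C3 is now a ring carbon with four single bonds, bearing the ethyl group and its hydrogen, and it is a stereocentre, drawn as one mirror form. C7 is a ring methylene between C3 and C9. The formal positive charge now stands on C9, the carbon that bears the trifluoromethyl group, and the ring's one double bond joins C4 to the formerly cationic CH. Both barriers are electronic energies in the gas phase, counted from the reactant at its lowest located minimum, on geometries from B3LYP-D3(BJ)/def2-SVP. -1.7 kcal/mol: by so much this step's barrier moves from M06-2X/def2-TZVP, 15.0 kcal/mol, to ωB97M-V/def2-TZVP, 13.3 kcal/mol. Eight of ten of the 188 steps of its class computed alike show a move between -1.7 kcal/mol and -0.8 kcal/mol, with a median of -1.2 kcal/mol: this step lies at the lower edge of that span. A next step of this class computed alike: its barrier at M06-2X/def2-TZVP plus the class's median, give or take 0.5 kcal/mol, is what to expect at ωB97M-V/def2-TZVP: it held in eight of ten or more of these steps. For this step the sum is 13.8 kcal/mol and the barrier at ωB97M-V/def2-TZVP 13.3 kcal/mol: 0.5 kcal/mol apart, within the allowance; taken as it is, the barrier at M06-2X/def2-TZVP misses that at ωB97M-V/def2-TZVP by 1.7 kcal/mol; this step is itself among the 188 steps counted.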